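How high is the barrier for this step, and from where do we count it?

Let us start with the drawing: `COC(=O)[C:1]1=[CH:8][C@H:5]2[C@H](C(F)(F)C(F)(F)F)C[C@@H:2]1[O:6][C:9]2=O>>COC(=O)[C:1]1=[CH:2]C[C@@H](C(F)(F)C(F)(F)F)[CH:5]=[CH:8]1.O=[C:9]=[O:6]`. C1 carries the methyl ester group and is double-bonded to C8. C2 stands beside C1 and carries the ring oxygen O6. C5 stands beside C8 and carries the carbonyl carbon C9, and the carbon beside C5 bears the pentafluoroethyl group. O6 and C9 are joined, which gives a bridge from C2 across the ring to C5.

As drawn, from left to right, this step is a retro-Diels-Alder loss of carbon dioxide from the bicyclic adduct of a 2-pyrone and an alkene.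

The bonds C5-C9 and C2-O6 break, and the bridge leaves as carbon dioxide. C1-C2, C5-C8 and O6-C9 rise to double bonds, and C8-C1 drops to a single bond.

What would one guess from the structures alone? The forecaster reasoned that the rigid cage already pointed the two breaking bonds in the right direction. Carbon dioxide should be an exceptionally stable molecule to expel, and that should lower the barrier relative to the loss of an all-carbon fragment. The forecaster expected the reaction energy to be downhill because of that stable linear molecule and the gain of a conjugated diene.

Now we need a convention for the count. Barriers are counted from the reactant at its lowest located minimum; unless something else is named they are given in electronic energy, in the gas phase, at ωB97M-V/def2-TZVP//B3LYP-D3(BJ)/def2-SVP.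

On that footing, the calculation gives a barrier of 39.0 kcal/mol in electronic energy above the reactant at its lowest located minimum at ωB97M-V/def2-TZVP//B3LYP-D3(BJ)/def2-SVP in the gas phase. The blind forecast of 31.0 kcal/mol for the barrier in electronic energy above the reactant at its lowest located minimum at ωB97M-V/def2-TZVP//B3LYP-D3(BJ)/def2-SVP in the gas phase was 8.0 kcal/mol too low.

You may also start the count where the path itself starts, and then the saddle point carries a barrier of 39.0 kcal/mol in electronic energy above the minimum at the reactant end of the path at ωB97M-V/def2-TZVP//B3LYP-D3(BJ)/def2-SVP in the gas phase.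

Next comes the level of theory, with the structures kept as they are. The barrier in electronic energy above the reactant at its lowest located minimum in the gas phase, always with the saddle point and the minima on both sides as optimised at B3LYP-D3(BJ)/def2-SVP, comes to 32.7 kcal/mol at B3LYP-D3(BJ)/def2-SVP, 38.9 kcal/mol at M06-2X/6-311+G(d,p), 39.7 kcal/mol at ωB97X-D/def2-SVP and 39.0 kcal/mol at ωB97M-V/def2-TZVP. Set against the level of the geometries, in electronic energy in the gas phase, the change from B3LYP-D3(BJ)/def2-SVP to M06-2X/6-311+G(d,p)//B3LYP-D3(BJ)/def2-SVP raises the barrier, counted from the reactant at its lowest located minimum, by 6.2 kcal/mol. Likewise, in electronic energy in the gas phase, the change from B3LYP-D3(BJ)/def2-SVP to ωB97X-D/def2-SVP//B3LYP-D3(BJ)/def2-SVP raises the barrier, counted from the reactant at its lowest located minimum, by 7.0 kcal/mol.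

Finally, where does the step lead? The path ends with a -6.8 kcal/mol reaction energy in electronic energy between the minima at the two ends of the path at ωB97M-V/def2-TZVP//B3LYP-D3(BJ)/def2-SVP in the gas phase. The same path shows a -9.0 kcal/mol reaction energy in electronic energy between the minima at the two ends of the path at B3LYP-D3(BJ)/def2-SVP in the gas phase. The step also has a -3.1 kcal/mol reaction energy in electronic energy between the separate, relaxed molecules of the two sides at ωB97M-V/def2-TZVP//B3LYP-D3(BJ)/def2-SVP in the gas phase. The blind forecast of -14.0 kcal/mol for the reaction energy in electronic energy between the separate, relaxed molecules of the two sides at ωB97M-V/def2-TZVP//B3LYP-D3(BJ)/def2-SVP in the gas phase was 10.9 kcal/mol too low.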